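Let us put both molecules on the board and read them before anything else. The diene `[CH2:5]=[CH:2][CH:7]=[CH2:9]` has two methylene ends, C5 and C9, and between them the two inner carbons C2 and C7, each bearing one hydrogen. There is no substituent anywhere on the chain. The partner `[CH2:8]=[O:1]` is a plain carbonyl compound: C8 carries two hydrogens and a double bond to O1, and nothing else sits on either atom.

With labels the whole step is `[CH2:5]=[CH:2][CH:7]=[CH2:9].[CH2:8]=[O:1]>>[CH2:5]1[CH:2]=[CH:7][CH2:9][O:1][CH2:8]1`. Two new bonds are needed. C5-C8 forms between a methylene end and the carbonyl carbon. C9-O1 forms between the other methylene end and the oxygen. Inside the chain, C5-C2 drops to a single bond, and C7-C9 drops to a single bond as well. C2-C7 rises to a double bond. C8-O1 drops to a single bond. What we draw at the end is `C1=CCOCC1`, a ring of six atoms, five carbons and one oxygen, with one double bond left in it.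

The saddle point and the minima on both sides were optimised at B3LYP-D3(BJ)/def2-SVP, and every other level we look at is a single point on those structures. What we want to know is this: how high is the barrier, and how much does that number move when we change the level and leave the structures alone?

We fix the convention once: unless something else is named, an energy here is an electronic energy at B3LYP-D3(BJ)/def2-SVP in the gas phase, and a barrier is counted from the separated molecules.

We go through the shifts level by level, keeping one family of levels together before moving to the next. Staying within the same family, set against B3LYP-D3(BJ)/def2-SVP, B3LYP-D3(BJ)/def2-TZVP//B3LYP-D3(BJ)/def2-SVP raises the barrier, counted from the separated molecules, by 2.7 kcal/mol, both in electronic energy in the gas phase. Now the second family: set against B3LYP-D3(BJ)/def2-SVP, M06-2X/def2-SVP//B3LYP-D3(BJ)/def2-SVP raises the barrier, counted from the separated molecules, by 3.2 kcal/mol, both in electronic energy in the gas phase. On the same structures again, set against B3LYP-D3(BJ)/def2-SVP, M06-2X/def2-TZVP//B3LYP-D3(BJ)/def2-SVP raises the barrier, counted from the separated molecules, by 4.5 kcal/mol, both in electronic energy in the gas phase. Then the third family, where set against B3LYP-D3(BJ)/def2-SVP, ωB97X-D/def2-SVP//B3LYP-D3(BJ)/def2-SVP raises the barrier, counted from the separated molecules, by 3.5 kcal/mol, both in electronic energy in the gas phase. And to finish the round, set against B3LYP-D3(BJ)/def2-SVP, ωB97X-D/def2-TZVP//B3LYP-D3(BJ)/def2-SVP raises the barrier, counted from the separated molecules, by 5.8 kcal/mol, both in electronic energy in the gas phase.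

With the shifts on the board, we write the barriers themselves beside them in the same order, and the calculation gives us the full row: keeping the structures of the saddle point and of the minima on both sides as B3LYP-D3(BJ)/def2-SVP gave them, the barrier in electronic energy above the separated molecules in the gas phase is 17.5 kcal/mol at B3LYP-D3(BJ)/def2-SVP, 20.2 kcal/mol at B3LYP-D3(BJ)/def2-TZVP, 20.7 kcal/mol at M06-2X/def2-SVP, 22.1 kcal/mol at M06-2X/def2-TZVP, 21.1 kcal/mol at ωB97X-D/def2-SVP and 23.3 kcal/mol at ωB97X-D/def2-TZVP.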